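What the forecaster had before it in this case was limited to the structures, the bonds that change, the level and the medium; no computed number was in view. The step as drawn is `C[C:2](=[CH2:6])[O:4][CH2:3]/[CH:9]=[CH:5]/c1ccc(F)cc1>>C[C:2]([CH2:6][C@@H:5](c1ccc(F)cc1)[CH:9]=[CH2:3])=[O:4]`. The step drawn here, read from left to right, is a Claisen-type [3,3]-sigmatropic rearrangement of an allyl vinyl or allyl aryl ether, sulfide or amine. In the drawn reactant, O4 links C2 to the methylene carbon C3. C2 also carries a methyl group and the methylene end C6, and C9 connects C3 to C5, which bears the para-fluorophenyl ring. In the same step C6-C5 forms and O4-C3 breaks. The drawing has C2-O4 and C3-C9 each rise to a double bond, while C6-C2 and C9-C5 each drop to a single bond.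

The forecaster reasoned that the methyl group on C2 should stabilize the developing carbonyl, and that the barrier should be slightly lower for it than for the unsubstituted parent. The aryl group was expected to lose its conjugation with the alkene, so it should not strongly accelerate the step. The forecaster judged that the para fluorine would have a small effect on the barrier. For the geometry, the forecaster reasoned that bond breaking would run ahead of bond forming, so that O4-C3 should be stretched while C6-C5 should stay long. The aryl group on C5 was thought to make the forming bond slightly longer, since partial benzylic character at C5 would tolerate a later closure. The forecaster concluded that a stretched cleaving bond and a long forming bond would make the transition state central on the overall reaction coordinate.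

At the optimised saddle point the reacting atoms form a ring of six atoms, in a chair. The forming bond ends at a C6-C5 distance of 1.55 Å at the product end of the path; the saddle point has a C6-C5 distance of 2.37 Å at the transition state. The forecast of 2.25 Å for C6-C5 came out 0.12 Å too short, which counts as a hit. The breaking bond starts from an O4-C3 distance of 1.42 Å at the reactant end of the path and reaches an O4-C3 distance of 1.97 Å at the transition state. The forecast of 2.00 Å for O4-C3 came out 0.03 Å too long, which counts as a hit.

To follow how far the bonds have come, note that charges are IAO charges and bond orders are Wiberg bond orders in the IAO basis, at B3LYP-D3(BJ)/def2-SVP. The two bonds drawn as forming and breaking stand at C6-C5 with a bond order of 0.30 at the transition state and O4-C3 with a bond order of 0.39. In the fragment around C2 the calculation has C2-O4 with a bond order of 1.38 and C6-C2 with a bond order of 1.47. Around C9 stand C3-C9 with a bond order of 1.44 and C9-C5 with a bond order of 1.45. Among the charges, the calculation sets -0.35 e on O4 at the reactant end of the path beside -0.43 e on O4 at the transition state. C6-C5 has made 31% of its change in bond order, and O4-C3 has made 58% of its change in bond order. On average the two forming and breaking bonds stand at 45% of their change in bond order, with a synchronicity of 0.69 at the transition state. As for the place of the saddle point on the path, the blind forecast that the transition state would be central holds: this is a central transition state.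

The energies remain. For these, unless the sentence names something else, read every energy as electronic energy at ωB97X-D/def2-TZVP on geometries from B3LYP-D3(BJ)/def2-SVP in the gas phase and every barrier as measured from the reactant at its lowest located minimum. The step ends in a methyl ketone carrying a terminal vinyl group, with a reaction energy of -17.4 kcal/mol in electronic energy between the reactant and the product, each at its lowest located minimum at ωB97X-D/def2-TZVP//B3LYP-D3(BJ)/def2-SVP in the gas phase. Two continuum treatments of the medium can be set beside the gas phase. At B3LYP-D3(BJ)/def2-SVP, in electronic energy, a conductor-like polarizable continuum model of acetonitrile in place of the gas phase lowers the barrier, counted from the reactant at its lowest located minimum, by 1.7 kcal/mol. At B3LYP-D3(BJ)/def2-SVP, in electronic energy, the SMD (solvation model based on density) continuum model of toluene in place of the gas phase moves the barrier, counted from the reactant at its lowest located minimum, by 0.2 kcal/mol: the two values count as about the same. For the gas-phase barrier itself, on the geometries optimised at B3LYP-D3(BJ)/def2-SVP, the saddle point's and those of the minima on both sides, the barrier in electronic energy above the reactant at its lowest located minimum in the gas phase comes to 26.6 kcal/mol at B3LYP-D3(BJ)/def2-SVP, 24.9 kcal/mol at B3LYP-D3(BJ)/6-31G(d), 29.7 kcal/mol at PBE0-D3(BJ)/def2-SVP, 31.2 kcal/mol at ωB97X-D/6-311+G(d,p) and 32.6 kcal/mol at ωB97X-D/def2-TZVP. The blind forecast of 27.5 kcal/mol for the barrier in electronic energy above the reactant at its lowest located minimum at ωB97X-D/def2-TZVP//B3LYP-D3(BJ)/def2-SVP in the gas phase came out 5.1 kcal/mol too low.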